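The bonds that have to be made and broken are read from the labelled reaction `CC(=O)N[C@H]1C[C@@H:4]2[N:5]=[N:2][C@@:3]1(C)[N:9]=[N:6]2>>CC(=O)N[C@H]1C[CH:4]=[N:5][N:2]=[C:3]1C.[N:6]#[N:9]`. As drawn, from left to right, this step is a retro-Diels-Alder loss of dinitrogen from the bicyclic adduct of an azine and an alkene.

The reactant `CC(=O)N[C@H]1C[C@H:4]2[N:6]=[N:9][C@:3]1(C)[N:2]=[N:5]2` is a bicyclic molecule with two bridgehead carbons, C3 and C4, joined by three bridges of two atoms each. One bridge consists of N5 and N2, linked by a double bond, with N5 bound to C4 and N2 bound to C3. Another consists of N9 and N6, also linked by a double bond, with N9 bound to C3 and N6 bound to C4. The third bridge consists of two unlabelled carbons: a methylene carbon bound to C4 and a methine carbon bound to C3. The methine carbon bears a hydrogen and an acetamido group, attached through its nitrogen. C3 bears a methyl group, and C4 bears a hydrogen. The reactant is drawn with three stereocentres: C3, C4 and the methine carbon.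

No bond forms between atoms that are unbonded in the reactant. Two bonds break: C3-N9 and N6-C4. The bridge of N9 and N6 is then detached from both bridgeheads. N9-N6 rises to a triple bond, and this unit leaves as dinitrogen, `N#N`. None of the bonds to the methyl group, the acetamido group or the two unlabelled ring carbons changes.

The other product, `CC(=O)N[C@H]1C[CH:4]=[N:5][N:2]=[C:3]1C`, has a single six-membered ring, made up of C3, N2, N5, C4 and the two unlabelled carbons. New in this ring are two carbon-nitrogen double bonds: C3-N2 rises to a double bond, C4-N5 rises to a double bond, and N5-N2 drops to a single bond. C3 and C4 now have three neighbours each, and the methine carbon is the one stereocentre drawn in this product.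

Both barriers count from the reactant at its lowest located minimum, at B3LYP-D3(BJ)/def2-SVP, with geometries and harmonic frequencies of that level, as an ideal gas at 298.15 K and 1 atm; in this class one molecule passes through the saddle point. A Gibbs free energy of activation adds to the electronic barrier the changes in zero-point energy, thermal enthalpy and, times minus the temperature, entropy. In electronic energy 9.5 kcal/mol, in free energy 7.6 kcal/mol: this reaction's correction comes to -1.9 kcal/mol. The entropy term alone comes to -0.3 kcal/mol: a single molecule keeps its translation and nearly all its rotation on the way to the saddle point. 214 reactions counted for the class: a median correction of -2.2 kcal/mol, four in five between -2.4 kcal/mol and -1.9 kcal/mol; here it lies at the upper end of that range. What to try on a further reaction of the class: take off 2.2 kcal/mol, allow a margin of 0.3 kcal/mol; at least four cases in five stayed inside that. Here: 7.3 kcal/mol with the median correction, 7.6 kcal/mol by the calculation: 0.3 kcal/mol apart, inside the margin.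

How often such an estimate holds was counted on some computed cases of the class; for further cases it may hold less often.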